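What could the forecaster see? Only the drawn structures, the list of bonds that change, the method and the question. No energy, no length, no optimised geometry. I start from the same place.

The whole reaction is `Cl[C:7]#[N+:4][O-:5].COC(=O)[C:6](OC(C)=O)=[CH2:9]>>COC(=O)[C@:6]1(OC(C)=O)[C:7](Cl)=[N:4][O:5][CH2:9]1`. I name the players: partner A is `[O-:5][N+:4]#[C:7]Cl`, which bears N4, O5 and C7, and partner B is `[CH2:9]=[C:6](OC(C)=O)C(=O)OC`, which bears C6 and C9. I read the drawing. In partner A, C7 carries a chlorine and is triply bonded to N4, and N4 carries O5. In partner B, C6 carries both a methyl ester group and an acetoxy group, and C9 is a plain methylene end. C7-C6 forms. O5-C9 forms. The product `COC(=O)[C@@:6]1(OC(C)=O)[CH2:9][O:5][N:4]=[C:7]1Cl` holds a ring of five atoms as drawn, with C6 bound to four heavy atoms.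

Now the reasoning from structure alone. The forecaster reasoned that the two groups on C6 would bring the frontier orbitals of the alkene down and make it a good match for the other molecule. It thought that the chlorine would leave the three-atom unit somewhat more reactive. The forecaster assumed that additions of this kind release energy and should therefore pass their saddle point early, with both molecules little distorted. From that it expected a barrier that is easy to cross. For the lengths, the forecaster argued that the acetoxy group would get in the way at C6, so the contact to C6 should stay the longer of the two. The contact of oxygen to the methylene end was expected to be shorter, yet still some way from its final value.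

I go to the geometry before anything else. At the saddle point the reacting atoms form a ring of five atoms, with the carbonyl group of the methyl ester s-cis to the C6-C9 double bond, and the motion across the saddle point has a single imaginary frequency of 379i cm-1. The optimised structure has a C7-C6 distance of 2.29 Å at the transition state. On this carbon-carbon contact, the forecast of 2.30 Å for C7-C6 was 0.01 Å too long, which counts as a hit. Next the oxygen end, where I find an O5-C9 distance of 2.24 Å. The forecast of 2.12 Å for O5-C9 was 0.12 Å too short, which counts as a hit. For scale, the finished ring has a C7-C6 distance of 1.52 Å at the product end of the path and an O5-C9 distance of 1.45 Å.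

Now the height. One convention to settle: energies are given in electronic energy at B3LYP-D3(BJ)/def2-TZVP//B3LYP-D3(BJ)/def2-SVP in the gas phase, unless something else is named, and a barrier is counted from the separated molecules. I look at the cost of bending the two molecules and what they get back: the 15.1 kcal/mol of electronic energy to distort partner A, the 4.5 kcal/mol of electronic energy to distort partner B and the electronic interaction energy of -14.5 kcal/mol between them add up to the barrier of 5.1 kcal/mol in electronic energy above the separated molecules at B3LYP-D3(BJ)/def2-SVP in the gas phase. The choice of method moves the figure: keeping the structures of the saddle point and of the minima on both sides as B3LYP-D3(BJ)/def2-SVP gave them, the barrier in electronic energy above the separated molecules in the gas phase is 5.1 kcal/mol at B3LYP-D3(BJ)/def2-SVP, 8.9 kcal/mol at M06-2X/6-31G(d), 9.8 kcal/mol at ωB97X-D/def2-SVP, 12.9 kcal/mol at ωB97X-D/def2-TZVP and 7.8 kcal/mol at B3LYP-D3(BJ)/def2-TZVP. As for the height, the blind forecast of 12.0 kcal/mol for the barrier in electronic energy above the separated molecules at B3LYP-D3(BJ)/def2-TZVP//B3LYP-D3(BJ)/def2-SVP in the gas phase was 4.2 kcal/mol too high. On the far side the calculation gives a -45.7 kcal/mol reaction energy in electronic energy between the separate, relaxed molecules of the two sides at B3LYP-D3(BJ)/def2-TZVP//B3LYP-D3(BJ)/def2-SVP in the gas phase.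

Last question: where on the way does the saddle point stand? I need a measure, and by bond order is meant the Wiberg bond order in the IAO basis, by charge the IAO charge, at B3LYP-D3(BJ)/def2-SVP. Both new contacts are counted: C7-C6 stands at 24% of its change in bond order at the transition state, and O5-C9 stands at 27% of its change in bond order. Computed over both, on average the two forming bonds stand at 26% of their change in bond order. On the place of the saddle point, the blind forecast that the transition state would be early holds: the transition state is early. With the geometries unchanged, a better level, ωB97M-V/def2-TZVP, gives this step a barrier of 9.8 kcal/mol and a reaction energy of -57.3 kcal/mol.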